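Methyl groups sit on all three nitrogens of `C/[N:6]=[N+:8](\C)[N-:5]C`: one each on N6, N8 and N5, with the formal plus charge on N8 and the formal minus charge on N5. The other molecule, `C1[CH:7]=[CH:3]1`, has one hydrogen each on C7 and C3, and a methylene group bonded to both makes up a three-membered ring. The product side is `C[N:6]1[N:8](C)[N:5](C)[C@H:3]2C[C@@H:7]12`.

As drawn, from left to right, this step is a 1,3-dipolar cycloaddition of an azimine to an alkene.

N6 is the dipole end double-bonded to N8; N5 is the end with the minus charge. Two new bonds stand on the product side: N6-C7 forms and N5-C3 forms. N6-N8 drops to a single bond, and C7-C3 drops to a single bond. The product carries no formal charges. Its new ring has five atoms and shares an edge with the three-membered ring.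

One set of geometries, optimised at B3LYP-D3(BJ)/def2-SVP, serves both levels; a reaction energy is the difference between the separate, relaxed molecules of the two sides; all energies are electronic energies in the gas phase. For this step the calculation gives a reaction energy of -56.5 kcal/mol at B3LYP-D3(BJ)/def2-SVP and of -58.9 kcal/mol at ωB97M-V/def2-TZVP; the shift is -2.4 kcal/mol. Among the 232 steps counted for this class, the shift has its median at -1.5 kcal/mol; -2.9 kcal/mol to -0.2 kcal/mol holds eight of ten; this step is among those counted and lies inside that span. For a further step in this class, the estimate of the reaction energy at ωB97M-V/def2-TZVP is the value at B3LYP-D3(BJ)/def2-SVP less 1.5 kcal/mol, allowing 1.4 kcal/mol (how far the span above reaches from its median); the margin is on the shift between the two levels alone, not on how accurate either level is. On this step: -56.5 kcal/mol less 1.5 kcal/mol gives -58.0 kcal/mol; the value computed at ωB97M-V/def2-TZVP is -58.9 kcal/mol; the difference, 0.9 kcal/mol, is inside the margin.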